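Start with what sits on the reacting atoms in the drawn reaction, `COC(=O)[c:2]1[cH:8][cH:6]oc(=O)[cH:9]1.OC[C:5]#[CH:4]>>COC(=O)[C:2]1=[CH:8][C@@H:6]2OC(=O)[C@H:9]1[CH:4]=[C:5]2CO`. The pyrone ring has six atoms, five carbons and one oxygen, and it carries a methyl ester on one of its carbons. The step drawn here, read from left to right, is a Diels-Alder reaction of a 2-pyrone with an alkyne.

On the pyrone, four ring carbons take part, in the order C9, C2, C8, C6. C6 is the end bonded to the ring oxygen, and it carries a hydrogen. C9 is the other end; it carries a hydrogen as well and is bonded to the lactone carbonyl carbon. The methyl ester stands on C2, the inner carbon next to C9, and C8, between C2 and C6, carries a hydrogen. On the alkyne, C4 is the terminal carbon with its hydrogen, and C5 carries the hydroxymethyl group.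

Two bonds form. C9-C4 joins the alkyne's hydrogen-bearing end to the pyrone carbon beside the carbonyl, and C6-C5 joins the alkyne carbon with the hydroxymethyl group to the pyrone carbon beside the ring oxygen. No bond breaks as drawn; the others change order. C9-C2 drops to a single bond, C8-C6 drops to a single bond, and C2-C8 rises to a double bond. C4-C5 goes from a triple bond to a double bond.

The substituents stay where they were. The ester remains on C2, one atom away from the new bond at C9, and the hydroxymethyl group remains on C5, right at the new bond C6-C5. The hydrogens stay put too: C4, C6, C8 and C9 each carry one, and C2 and C5 carry none.

In the product, C6 and C9 are the two bridgeheads, each with four single bonds. Three bridges of two atoms each link them: C2-C8, now a double bond with the ester on C2; C4-C5, now a double bond with the hydroxymethyl group on C5; and the lactone's oxygen and carbonyl carbon, which come through the step intact.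

A bond's progress is the share made of its change in Wiberg bond order from end to end of the path; the energies, electronic, in the gas phase, at B3LYP-D3(BJ)/def2-SVP, count from the complex of the two partners. The barrier comes to 22.0 kcal/mol, the reaction energy to -33.4 kcal/mol. The saddle point in numbers: C9-C4 2.20 Å (bond order 0.35) and C6-C5 2.26 Å (bond order 0.30). 33%: so far, on the mean, the two forming bonds have come at the saddle point; over 157 steps of the class, computed alike, the median is 33%, and the middle eight tenths run from 31% to 35%: this step lies inside that span. Up to a reaction energy of -31.9 kcal/mol, their median, these steps make up the more downhill half, with saddle points at a median of 32%; the other half at 34%: in this class the bonds have come less far at the saddle points of the more downhill steps; this step is of the more downhill half. Beside two other classes computed alike, from the most downhill on, each with its median reaction energy and the median of how far the bonds have come at its saddle points: 382 steps of the kind a 1,3-dipolar cycloaddition of a nitrile sulfide to an alkyne: -75.1 kcal/mol, 18%; this step's own class, 157 steps: -31.9 kcal/mol, 33%; 386 steps of the kind a cheletropic loss of carbon monoxide from a cyclic ketone to a diene: +28.9 kcal/mol, 58%. Eight of ten or more of the steps of this step's class keep within 2 points of its median; allow for as much on a next step of the class; less far the more downhill that next step is.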